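Question: how high is the barrier for the addition of `N#CCN=[N+]=[N-]` to `C=C(C)CO`, and on what does the quoted number depend?

Begin with the groups on the reacting atoms. In the azide `N#CC[N:1]=[N+:5]=[N-:3]`, N1 carries a methylene group that bears a cyano group, N5 is the central nitrogen with the formal positive charge, and N3 is the unsubstituted end with the formal negative charge. In the alkene `C[C:7](CO)=[CH2:4]`, C4 is a bare methylene end, while C7 carries a methyl group and a hydroxymethyl group. The product `C[C@@:7]1(CO)[N:3]=[N:5][N:1](CC#N)[CH2:4]1` is a ring of five atoms. The bond N1-C4 forms and the bond N3-C7 forms, and C4-C7 and N1-N5 each drop to a single bond. The reacting atoms make a ring of five atoms at the transition state.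

From the structures alone the forecaster reasoned that the alkene has no conjugating acceptor group, and it reasoned that the gap between the frontier orbitals should be wide. The cyano group was expected to help only slightly, since the forecaster thought it insulated from N1 by the methylene group. The two groups on C7 were expected to make the approach of N3 somewhat harder. For the reaction energy the forecaster argued that two pi bonds would be traded for two sigma bonds, and it expected a clear release of energy.

A convention is needed for what comes next: barriers are counted from the separated molecules; unless something else is named they are given in electronic energy, in the gas phase, at ωB97M-V/def2-TZVP//B3LYP-D3(BJ)/def2-SVP. For this addition the calculation gives an 18.4 kcal/mol barrier in electronic energy above the separated molecules at ωB97M-V/def2-TZVP//B3LYP-D3(BJ)/def2-SVP in the gas phase. On the height of the saddle point, the blind forecast of 24.0 kcal/mol for the barrier in electronic energy above the separated molecules at ωB97M-V/def2-TZVP//B3LYP-D3(BJ)/def2-SVP in the gas phase came out 5.6 kcal/mol too high. The two sides of the equation are separated by a reaction energy of -36.6 kcal/mol in electronic energy between the separate, relaxed molecules of the two sides at ωB97M-V/def2-TZVP//B3LYP-D3(BJ)/def2-SVP in the gas phase. The blind forecast of -28.0 kcal/mol for the reaction energy in electronic energy between the separate, relaxed molecules of the two sides at ωB97M-V/def2-TZVP//B3LYP-D3(BJ)/def2-SVP in the gas phase came out 8.6 kcal/mol too high.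

Now the starting point of the count. The two molecules form a complex on their way to the saddle point, and from it the same saddle point stands as a 22.4 kcal/mol barrier in electronic energy above the complex of the two partners at ωB97M-V/def2-TZVP//B3LYP-D3(BJ)/def2-SVP in the gas phase.

Next the level of theory, with the geometries kept as they are. On the geometries optimised at B3LYP-D3(BJ)/def2-SVP, the saddle point's and those of the minima on both sides, the barrier in electronic energy above the separated molecules in the gas phase comes to 10.8 kcal/mol at B3LYP-D3(BJ)/def2-SVP, 20.8 kcal/mol at M06-2X/def2-TZVP, 11.1 kcal/mol at PBE0-D3(BJ)/def2-SVP and 18.4 kcal/mol at ωB97M-V/def2-TZVP. Against the level of the geometry itself, in electronic energy in the gas phase, the change from B3LYP-D3(BJ)/def2-SVP to M06-2X/def2-TZVP//B3LYP-D3(BJ)/def2-SVP raises the barrier, counted from the separated molecules, by 10.0 kcal/mol. For the other functional in the same basis, in electronic energy in the gas phase, the change from B3LYP-D3(BJ)/def2-SVP to PBE0-D3(BJ)/def2-SVP//B3LYP-D3(BJ)/def2-SVP moves the barrier, counted from the separated molecules, by 0.3 kcal/mol, which counts as about the same.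

The medium comes at the end, in two models for each solvent. Going from the gas phase to a conductor-like polarizable continuum model of toluene at B3LYP-D3(BJ)/def2-SVP, in electronic energy, raises the barrier, counted from the separated molecules, by 1.5 kcal/mol. Going from the gas phase to the SMD (solvation model based on density) continuum model of toluene at B3LYP-D3(BJ)/def2-SVP, in electronic energy, moves the barrier, counted from the separated molecules, by 0.3 kcal/mol, which counts as about the same. For the second solvent, going from the gas phase to a conductor-like polarizable continuum model of acetonitrile at B3LYP-D3(BJ)/def2-SVP, in electronic energy, raises the barrier, counted from the separated molecules, by 2.6 kcal/mol. Going from the gas phase to the SMD (solvation model based on density) continuum model of acetonitrile at B3LYP-D3(BJ)/def2-SVP, in electronic energy, raises the barrier, counted from the separated molecules, by 1.1 kcal/mol.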